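`Fc1ccccc1[C:2]#[N+:8][S-:6].C[C:4]#[C:7]Br>>C[c:4]1[c:2](-c2ccccc2F)[n:8][s:6][c:7]1Br`

`Fc1c(F)c(F)c([C:2]#[N+:8][S-:6])c(F)c1F.C[C:4]#[C:7]Br>>C[c:4]1[c:2](-c2c(F)c(F)c(F)c(F)c2F)[n:8][s:6][c:7]1Br`

One class holds both reactions shown: taken from left to right as drawn, either one is a 1,3-dipolar cycloaddition of a nitrile sulfide to an alkyne.

The single change between the two structures is the aryl ring on C2: it is a 2-fluorophenyl ring in the 2-fluorophenyl member and a pentafluorophenyl ring in the pentafluorophenyl member. In the 2-fluorophenyl member, one fluorine stands on the ring carbon next to the carbon joined to C2. In the pentafluorophenyl member, fluorine stands on all five ring carbons other than the one joined to C2. On both sides of each reaction the ring is bonded directly to C2, an atom whose bonds change, and the fluorines are further off.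

The left-hand side of each member has two molecules. One is the nitrile sulfide, with the chain C2, N8, S6 and formal charges of plus on N8 and minus on S6. The other is the alkyne, with a methyl group on C4 and bromine on C7. The right-hand side has one molecule, an isothiazole with a five-membered ring. Read round, that ring runs C2, N8, S6, C7, C4.

In both members, C2-C4 and S6-C7 are the new bonds. C2-N8 and C4-C7 are triple bonds on the left-hand side and ring bonds on the right-hand side, where the formal charges are gone.

In the solvent model no structure is relaxed again: reactants and products stand as optimised in the gas phase; the four reaction energies are electronic energies, computed at B3LYP-D3(BJ)/def2-SVP; lower means further towards the negative; at 1.0 kcal/mol or less apart, two reaction energies are too close to call; right-hand side less left-hand side, taken between the separate, relaxed molecules of the two sides: that is either member's reaction energy.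

In the gas phase the reaction energy of the 2-fluorophenyl member is -80.7 kcal/mol and that of the pentafluorophenyl member -82.2 kcal/mol: the pentafluorophenyl member is lower in reaction energy by 1.5 kcal/mol.

Taken in a conductor-like polarizable continuum model of acetonitrile, the reaction energy is -77.1 kcal/mol in the 2-fluorophenyl member's case and -79.8 kcal/mol in the pentafluorophenyl member's, so that the pentafluorophenyl member lies 2.7 kcal/mol lower.

The difference, the pentafluorophenyl member's reaction energy less the 2-fluorophenyl member's, is itself a reaction energy: that of a formal exchange, the pentafluorophenyl member's reaction run forwards and the 2-fluorophenyl member's run backwards.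

As the medium changes, the 2-fluorophenyl member's reaction energy shifts by +3.6 kcal/mol, the pentafluorophenyl member's by +2.4 kcal/mol; with its sign, the difference is -1.5 kcal/mol before and -2.7 kcal/mol after the change, 1.2 kcal/mol apart.

Within the class (363 counted pairs from 281 reactions), by size, reaction energies shift by 3.5 kcal/mol in the median and differences change by 0.4 kcal/mol; eight in ten differences change by no more than 1.0 kcal/mol; a lower member is named in the gas phase in 186 pairs; in the conductor-like model of acetonitrile that member stays lower in 168, gives way in 6, and the call is too close in 12; that count includes this pair.

For a pair of the class that was not counted, take the difference in the conductor-like model of acetonitrile to be its value in the gas phase: within 1.0 kcal/mol of that value eight times out of ten; in 168 of the 186 ranked pairs the lower member stays the same; single reaction energies are shifted at least twice as much, 3.5 kcal/mol against 0.4 kcal/mol in the median; the 1.0 kcal/mol reflects how the differences scatter, not how accurate the continuum model is.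

This pair: a change of 1.2 kcal/mol in the difference, outside the 1.0 kcal/mol that covers eight pairs in ten; the ranking is the same both times: the pentafluorophenyl member lies lower in the gas phase and in the conductor-like model of acetonitrile.

How often such an estimate holds was counted on some computed cases of the class; for further cases it may hold less often.

On the same geometries the more reliable ωB97M-V/def2-TZVP gives gas-phase reaction energies of -88.7 kcal/mol for the 2-fluorophenyl member and -91.5 kcal/mol for the pentafluorophenyl member.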